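`C[C:8]1=[C:7](Cc2ccccc2)[CH2:3]O[CH2:1]1`

A methyl group sits on C8 and a benzyl group on C7, the two alkene carbons in the ring of `C[C:8]1=[C:7](Cc2ccccc2)[CH2:3]O[CH2:1]1`. C8 is bonded to C1 and C7 to C3, and these two saturated carbons flank the ring oxygen, so the ring has five members. C1 carries H1 and C3 carries H3. The reaction as drawn is `C[C:8]1=[C:7](Cc2ccccc2)[CH2:3]O[CH2:1]1>>C[c:8]1[c:7](Cc2ccccc2)[cH:3]o[cH:1]1.[H][H]`. The step drawn here, read from left to right, is a loss of dihydrogen from a five-membered ring (a 1,4-elimination across the ring). In the same step the bonds C1-H1 and H3-C3 break and the new bond H3-H1 forms.

The forecaster assumed that the methyl and benzyl groups would take no part. The forecaster reasoned that two strong bonds to hydrogen must stretch at once with H3-H1 only partly formed. One would expect the ring oxygen to add little help. The forecaster also argued that the stabilisation gained by the product ring would be modest. It expected the exchange of two bonds to hydrogen for H3-H1 and one new carbon-carbon pi bond to leave the products above the reactant.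

From here on, energies are given in electronic energy at ωB97M-V/def2-TZVP//B3LYP-D3(BJ)/def2-SVP in the gas phase, unless something else is named, and a barrier is counted from the reactant at its lowest located minimum. The calculation finds a barrier in electronic energy above the reactant at its lowest located minimum at ωB97M-V/def2-TZVP//B3LYP-D3(BJ)/def2-SVP in the gas phase that comes to 54.5 kcal/mol. The blind forecast of 56.0 kcal/mol for the barrier in electronic energy above the reactant at its lowest located minimum at ωB97M-V/def2-TZVP//B3LYP-D3(BJ)/def2-SVP in the gas phase was 1.5 kcal/mol too high, which counts as a hit.

The kind of energy comes next. Zero-point energy brings a barrier in electronic energy with zero-point energy above the reactant at its lowest located minimum at ωB97M-V/def2-TZVP//B3LYP-D3(BJ)/def2-SVP in the gas phase that comes to 50.0 kcal/mol. The enthalpy counterpart is a barrier in enthalpy above the reactant at its lowest located minimum at ωB97M-V/def2-TZVP//B3LYP-D3(BJ)/def2-SVP in the gas phase that comes to 49.5 kcal/mol. Free energy then stands at a barrier in free energy (harmonic, 1 atm) above the reactant at its lowest located minimum at ωB97M-V/def2-TZVP//B3LYP-D3(BJ)/def2-SVP in the gas phase that comes to 51.0 kcal/mol. The treatment of low modes after Grimme gives each vibration an entropy between that of a harmonic oscillator and that of a free rotor, closer to the rotor the softer the vibration, and it leaves zero-point energy and enthalpy harmonic. That treatment yields a barrier in free energy (low modes after Grimme, 1 atm) above the reactant at its lowest located minimum at ωB97M-V/def2-TZVP//B3LYP-D3(BJ)/def2-SVP in the gas phase that comes to 50.7 kcal/mol. The other standard state gives a barrier in free energy (harmonic, 1 M) above the reactant at its lowest located minimum at ωB97M-V/def2-TZVP//B3LYP-D3(BJ)/def2-SVP in the gas phase that comes to 51.0 kcal/mol, and with the Grimme treatment it gives a barrier in free energy (low modes after Grimme, 1 M) above the reactant at its lowest located minimum at ωB97M-V/def2-TZVP//B3LYP-D3(BJ)/def2-SVP in the gas phase that comes to 50.7 kcal/mol.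

The level of theory is the next variable, and keeping the structures of the saddle point and of the minima on both sides as B3LYP-D3(BJ)/def2-SVP gave them, the barrier in electronic energy above the reactant at its lowest located minimum in the gas phase is 51.6 kcal/mol at B3LYP-D3(BJ)/def2-SVP, 57.3 kcal/mol at B3LYP/6-31G(d), 53.4 kcal/mol at B3LYP-D3(BJ)/def2-TZVP, 55.9 kcal/mol at M06-2X/6-311+G(d,p) and 54.5 kcal/mol at ωB97M-V/def2-TZVP. In the first comparison, set against B3LYP-D3(BJ)/def2-SVP, B3LYP/6-31G(d)//B3LYP-D3(BJ)/def2-SVP raises the barrier, counted from the reactant at its lowest located minimum, by 5.7 kcal/mol, both in electronic energy in the gas phase. In the second, set against B3LYP-D3(BJ)/def2-SVP, B3LYP-D3(BJ)/def2-TZVP//B3LYP-D3(BJ)/def2-SVP raises the barrier, counted from the reactant at its lowest located minimum, by 1.8 kcal/mol, both in electronic energy in the gas phase. In the third, set against B3LYP-D3(BJ)/def2-SVP, M06-2X/6-311+G(d,p)//B3LYP-D3(BJ)/def2-SVP raises the barrier, counted from the reactant at its lowest located minimum, by 4.3 kcal/mol, both in electronic energy in the gas phase.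

Going from the gas phase to a conductor-like polarizable continuum model of acetonitrile at B3LYP-D3(BJ)/def2-SVP, in electronic energy, moves the barrier, counted from the reactant at its lowest located minimum, by 0.4 kcal/mol, which counts as about the same, and going from the gas phase to the SMD (solvation model based on density) continuum model of acetonitrile at B3LYP-D3(BJ)/def2-SVP, in electronic energy, moves the barrier, counted from the reactant at its lowest located minimum, by 0.5 kcal/mol, which counts as about the same. Next, going from the gas phase to a conductor-like polarizable continuum model of toluene at B3LYP-D3(BJ)/def2-SVP, in electronic energy, moves the barrier, counted from the reactant at its lowest located minimum, by 0.2 kcal/mol, which counts as about the same, and going from the gas phase to the SMD (solvation model based on density) continuum model of toluene at B3LYP-D3(BJ)/def2-SVP, in electronic energy, moves the barrier, counted from the reactant at its lowest located minimum, by 0.5 kcal/mol, which counts as about the same.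

The step ends with a reaction energy of 12.7 kcal/mol in electronic energy between the minima at the two ends of the path at ωB97M-V/def2-TZVP//B3LYP-D3(BJ)/def2-SVP in the gas phase. The same minima show a reaction energy of 11.3 kcal/mol in electronic energy between the minima at the two ends of the path at B3LYP-D3(BJ)/def2-SVP in the gas phase. The two sides also have a reaction energy of 15.4 kcal/mol in electronic energy between the separate, relaxed molecules of the two sides at ωB97M-V/def2-TZVP//B3LYP-D3(BJ)/def2-SVP in the gas phase. The blind forecast of 13.0 kcal/mol for the reaction energy in electronic energy between the separate, relaxed molecules of the two sides at ωB97M-V/def2-TZVP//B3LYP-D3(BJ)/def2-SVP in the gas phase was 2.4 kcal/mol too low.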